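What is the barrier of the step `CC[C:8]([CH2:4]C)=[O+:9][O-:5]>>CC/[C:8](=[CH:4]/C)[O:9][OH:5]` in two kinds of calculation, where does the step stand in its class, and what is to be allowed for on a next step of that class? The carbon C8 of `CC[C:8]([CH2:4]C)=[O+:9][O-:5]` carries two ethyl groups and a double bond to O9; C4 is the methylene carbon of one of those ethyl groups, bearing a methyl group and two hydrogens, one of them H4. O9 has a positive formal charge and is bonded to O5, which has a negative formal charge. The step drawn here, read from left to right, is a 1,4-shift of a hydrogen from the syn alkyl group of a carbonyl oxide to its end oxygen. The H4-C4 bond breaks and the H4-O5 bond forms. C4-C8 rises to a double bond and C8-O9 drops to a single bond. In the product `C/[CH:4]=[C:8](/CC)[O:9][OH:5]`, C4 bears the methyl group and one hydrogen, O9 and O5 are uncharged, and O5 bears the former H4. On geometries from B3LYP-D3(BJ)/def2-SVP throughout: electronic energies in the gas phase, with barriers from the reactant at its lowest located minimum. Between B3LYP/def2-SVP and B3LYP-D3(BJ)/def2-SVP this step's barrier moves by -0.1 kcal/mol: from 18.9 kcal/mol to 18.8 kcal/mol. In its class 63 steps are computed alike, median move +0.2 kcal/mol; between -0.4 kcal/mol and +1.9 kcal/mol fall eight of ten moves: this step lies inside that span. A small median move, +0.2 kcal/mol: the allowance is what to mind; the B3LYP-D3(BJ)/def2-SVP barrier of a next step computed alike is estimated from its B3LYP/def2-SVP barrier by adding the class's median, and 1.7 kcal/mol is the allowance: among the steps counted the allowance covered eight of ten or more. With nothing added this step's barriers at B3LYP/def2-SVP and at B3LYP-D3(BJ)/def2-SVP lie 0.1 kcal/mol apart; after the median is added the sum, 19.1 kcal/mol, stands 0.3 kcal/mol away, within the allowance; on this step the median added makes the miss larger, not smaller. This step belongs to the 63 steps counted.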